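Student: Which bonds have to be made and broken in `CC(=O)[N-:6]/[N+:2](C)=[N:5]/C.C[CH:4]=[CH2:1]>>CC(=O)[N:6]1[N:2](C)[N:5](C)[C@H:4](C)[CH2:1]1`?

Tutor: Two bonds have to be made, N5-C4 and N6-C1. No link between two atoms is cut outright: the double bond N5-N2 drops to a single bond, and the double bond C4-C1 drops to a single bond. As drawn, from left to right, this step is a 1,3-dipolar cycloaddition of an azimine to an alkene.

Take the left side one molecule at a time. The azimine `C/[N:5]=[N+:2](\C)[N-:6]C(C)=O` is an open chain of three nitrogen atoms, with N2 in the middle and N5 and N6 at its two ends. N2 bears the positive formal charge and a methyl group. N6 bears the negative formal charge and an acetyl group. The two formal charges are equal and opposite, and the molecule as a whole is neutral. N5, the end that is double-bonded to N2, bears a methyl group. The alkene `[CH2:1]=[CH:4]C` is propene: C4 is its inner alkene carbon and bears a methyl group, and C1 is its methylene end. The left side holds two molecules and the right side holds one, `CC(=O)[N:6]1[CH2:1][C@@H:4](C)[N:5](C)[N:2]1C`. This product is a saturated five-membered ring of three nitrogen atoms and two carbon atoms, and it has no formal charges. C4 is a stereocentre in the product, drawn with one configuration.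

Both reaction energies are taken between the separate, relaxed molecules of the two sides, the reactant side's energy being taken off the product side's; throughout this class two molecules become one; energies, geometries and harmonic frequencies alike come from B3LYP-D3(BJ)/def2-SVP, gas phase; free energies are for ideal gases at 298.15 K, each species at 1 atm. This step's reaction energy: -44.9 kcal/mol in electronic energy, -25.7 kcal/mol in free energy; the correction is +19.2 kcal/mol. By itself the entropy term is +15.6 kcal/mol: of two molecules' translation and rotation only one molecule's is left in the product; beside the entropy term stands +3.6 kcal/mol of zero-point energy and thermal enthalpy. Taking every class together, over 22,021 computed steps in which two molecules become one, none larger than 28 non-hydrogen atoms, the corrections have their median at +18.1 kcal/mol; +16.1 kcal/mol to +19.7 kcal/mol holds four in five; without a class to go by, the estimate is the electronic reaction energy plus 18.1 kcal/mol, give or take 2.0 kcal/mol. That count is mostly of cycloadditions, though, and a whole class of any kind can lie outside its margin, often at about 15 kcal/mol. In this class by itself 232 steps are counted: a median correction of +19.0 kcal/mol, with four in five from +17.4 kcal/mol to +19.8 kcal/mol; the step told here stands inside that range. With the class known, add 19.0 kcal/mol to a further step's electronic reaction energy to get the one in free energy, with a margin of 1.6 kcal/mol, that range's farthest reach from its median; what the margin covers is the correction's spread, not the error of a reaction energy. The coarser rule, worked on this step, gives -26.8 kcal/mol where the calculation has -25.7 kcal/mol: 1.1 kcal/mol apart, inside the coarser rule's margin of 2.0 kcal/mol. The class's rule, worked likewise: -44.9 kcal/mol plus 19.0 kcal/mol gives -25.9 kcal/mol, 0.2 kcal/mol from the computed -25.7 kcal/mol, inside the class's margin of 1.6 kcal/mol; the nearer estimate is the class's.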